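Bonds to make and break in `C[C:7]1=[CH:3][CH:9]=[C:12](C2CC2)[CH2:5][CH2:4]1.Cl[C:1]#[CH:10]>>C[c:7]1[cH:3][cH:9][c:12](C2CC2)[cH:5][cH:4]1.Cl[CH:1]=[CH2:10]`: H5-C10 and H4-C1 form, H5-C5 and C4-H4 break. As drawn, from left to right, this step is a transfer of two hydrogens from a cyclohexadiene to an alkyne, drawn as one step. Partner A is `C[C:7]1=[CH:3][CH:9]=[C:12](C2CC2)[CH2:5][CH2:4]1`, which bears H5, C3, C4, C5, C7, C9, C12 and H4, and partner B is `[CH:10]#[C:1]Cl`, which bears C1 and C10. H5 sits on C5 and H4 on C4, and C5 and C4 are neighbours in the six-membered ring. C5 is bonded to C12, which carries the cyclopropyl group; C4 is bonded to C7, which carries the methyl group. On the other side, C1 carries the chlorine and C10 its own hydrogen, and C10-C1 is drawn triple in partner B and double in the product. Each alkyne carbon takes one hydrogen: H5 goes to C10, H4 to C1. Open points for me: do the two hydrogens cross in separate stages or in one go? How far along is each bond at the saddle point? Which partner gives electrons? How high is the barrier, and where does the step end?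

The path runs in one stage. The two bonds to break begin with H5-C5 measuring 1.10 Å at the reactant end of the path and C4-H4 measuring 1.11 Å. The optimised structure then has 1.58 Å for H5-C10 and 1.50 Å for H4-C1 and 1.23 Å for H5-C5 and 1.24 Å for C4-H4 at the transition state. Bond orders are Wiberg bond orders in the IAO basis and charges are IAO charges, at B3LYP-D3(BJ)/def2-SVP. Along the path H4-C1 and H5-C10 change together, and along the path C4-H4 and H5-C5 change together. For the new bonds, the bond order of H5-C10 at the transition state, 0.27, and that of H4-C1, 0.30, are about the same; for the old ones, the bond order of H5-C5 at the transition state, 0.65, and that of C4-H4, 0.62, are about the same. How far along overall? The four forming and breaking bonds have made 32% of their change in bond order on average at the transition state, and H5-C10, H4-C1, H5-C5 and C4-H4 are about equally far along at the transition state. This is an early transition state.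

On to the electrons. The alkyne carbon C10 carries -0.24 e on C10 at the reactant end of the path, then -0.27 e on C10 at the transition state. Its neighbour has -0.10 e on C1 at the reactant end of the path, then -0.14 e on C1 at the transition state. In partner A, the ring has -0.24 e on C5 at the reactant end of the path, then -0.21 e on C5 at the transition state. For the frontier orbitals, the gap from the HOMO of partner B to the LUMO of partner A at B3LYP-D3(BJ)/def2-SVP, 7.0 eV, is larger than the gap from the HOMO of partner A to the LUMO of partner B at B3LYP-D3(BJ)/def2-SVP, 6.3 eV.

Now the energy. Here the level is ωB97M-V/def2-TZVP//B3LYP-D3(BJ)/def2-SVP in the gas phase, energies are told in electronic energy and a barrier is measured from the separated molecules, save where something else is named. The calculation gives a barrier of 31.9 kcal/mol above the separated molecules, in electronic energy at ωB97M-V/def2-TZVP//B3LYP-D3(BJ)/def2-SVP in the gas phase. What does bending each partner into shape cost? Here the 20.7 kcal/mol of electronic energy to distort partner A, the 15.7 kcal/mol of electronic energy to distort partner B and the electronic interaction energy of -15.6 kcal/mol between them add up to the barrier of 20.8 kcal/mol in electronic energy above the separated molecules at B3LYP-D3(BJ)/def2-SVP in the gas phase. The step closes with a -55.1 kcal/mol reaction energy between the separate, relaxed molecules of the two sides, in electronic energy at ωB97M-V/def2-TZVP//B3LYP-D3(BJ)/def2-SVP in the gas phase.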